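Let us start with the bonds, and you can follow them on the labelled reaction `[H]/N=[C:1](\C)[O:3][C-:2]=[N+:9]=C>>[H]/N=[C:1](\C)[C:2]([N:9]=C)=[O:3]`. C1-C2 forms and C1-O3 breaks. That is all the making and breaking there is.

What does that mean for the skeleton? In the reactant `[H]/N=[C:1](\C)[O:3][C-:2]=[N+:9]=C` the imine carbon C1, which carries a methyl group, hangs on the oxygen O3, and O3 in turn hangs on C2. C2 is drawn with a negative formal charge, and its neighbour N9 with a positive one. In the product `[H]/N=[C:1](\C)[C:2]([N:9]=C)=[O:3]` the group at C1 has moved over from the oxygen to the carbon next door. C2-O3 rises to a double bond, and C2-N9 drops to a single bond, so both formal charges are gone from the drawing.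

How many atoms take part in the shift itself? At the saddle point the reacting atoms C1, C2 and O3 form a ring of three atoms.

Where do the geometries come from? The saddle point and the minima on both sides of it were optimised at B3LYP-D3(BJ)/def2-SVP in the gas phase. Every other level named below is a single point on those structures. Now you can put the questions that matter to anyone who quotes a barrier. How high is the climb at the level of the geometries? What do the two other levels make of the same saddle point and the same minima? Which way, and by how much, does each of them move the number?

One convention before any energy: unless something else is named, an energy here is an electronic energy at B3LYP-D3(BJ)/def2-SVP in the gas phase, and a barrier is counted from the minimum at the reactant end of the path.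

Take the barriers in turn: with the saddle point and the minima on both sides kept as optimised at B3LYP-D3(BJ)/def2-SVP, the barrier in electronic energy above the minimum at the reactant end of the path in the gas phase comes to 32.2 kcal/mol at B3LYP-D3(BJ)/def2-SVP, 33.3 kcal/mol at M06-2X/def2-TZVP and 32.9 kcal/mol at ωB97M-V/def2-TZVP.

Now the energy of the whole step. At the level of the geometries you find a reaction energy in electronic energy between the minima at the two ends of the path at B3LYP-D3(BJ)/def2-SVP in the gas phase that comes to -38.5 kcal/mol. The next level returns a reaction energy in electronic energy between the minima at the two ends of the path at M06-2X/def2-TZVP//B3LYP-D3(BJ)/def2-SVP in the gas phase that comes to -38.1 kcal/mol. From the third level comes a reaction energy in electronic energy between the minima at the two ends of the path at ωB97M-V/def2-TZVP//B3LYP-D3(BJ)/def2-SVP in the gas phase that comes to -41.3 kcal/mol.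

That leaves the shifts in the barrier, in the same order of levels. For the one, going from B3LYP-D3(BJ)/def2-SVP to M06-2X/def2-TZVP//B3LYP-D3(BJ)/def2-SVP, in electronic energy in the gas phase, raises the barrier, counted from the minimum at the reactant end of the path, by 1.1 kcal/mol. For the other, going from B3LYP-D3(BJ)/def2-SVP to ωB97M-V/def2-TZVP//B3LYP-D3(BJ)/def2-SVP, in electronic energy in the gas phase, moves the barrier, counted from the minimum at the reactant end of the path, by 0.7 kcal/mol, which counts as about the same.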